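A: Take the step as drawn: `o1c2c(ccc(c2)Cc2ccc(cc2)F)n[c:7]1[O-:9].C=C[CH2:6][Br:8]>>c1c2o[c:7]([O:9][CH2:6]C=C)nc2ccc1Cc1ccc(cc1)F.[Br-:8]`. The forecaster thought of O9 attacking C6 from the back side while bromide leaves. The drawing shows a displacement of halide from an alkyl halide by an aryloxide.

B: What can be read off the drawing?

A: The substrate has a fused five-membered ring with one nitrogen and one oxygen in it. C7 bears O9, which carries the negative charge. In the allyl bromide, C6 carries Br8 and stands next to the vinyl group. O9-C6 forms and C6-Br8 breaks.

B: What did the forecaster make of the nucleophile?

A: The forecaster reasoned that the charge was shared over O9, the ring nitrogen and the fused system. It argued that such an anion would be less reactive than a simple alkoxide.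

B: What would help the step?

A: The forecaster reasoned that the vinyl group would stabilise the transition state. It also expected bromide to be a good leaving group.

B: And against that?

A: The forecaster assumed that the two partners would sit bound to one another. It expected some of their contacts to be lost at the transition state. The forecaster judged that these effects would balance out in one value for the barrier.

B: What did it picture for the two bonds?

A: The forecaster reasoned that the stabilised anion would give a stretched transition state. It expected a clear stretch in C6-Br8 and an O9-C6 distance above its final length.

B: How high is the barrier?

A: The source of both energies and geometries is a neural network potential named OrbMol v2. Here values are gas-phase electronic energy, measured from the partners' complex, save where noted. The computation shows a barrier that comes to 17.0 kcal/mol. The blind forecast of 11.5 kcal/mol for the barrier ended up 5.5 kcal/mol too low. The path was traced from a single starting conformer.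

B: What is the angle at C6?

A: The optimised structure has an angle O9-C6-Br8 of 165° at the saddle.

B: And the bonding around it?

A: For this, bond orders (Wiberg) and charges were taken from GFN2-xTB. The computed structure has O9-C6 with a bond order of 0.32 in the transition structure, beside C6-Br8 with a bond order of 0.44.

B: What about the bond between O9 and C7?

A: Here the figure is O9-C7 with a bond order of 1.41.

B: How do the two partners share the charge?

A: The substrate has given up charge at the transition state, while the allyl bromide has taken up charge at the saddle point.

B: Now the lengths. What about the carbon-bromine bond?

A: The computed geometries give C6-Br8 of length 1.98 Å at the path's reactant end, and then a C6-Br8 distance of 2.56 Å at the saddle point. The forecast of 2.35 Å for C6-Br8 proved 0.21 Å too short.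

B: And the carbon-oxygen bond that forms?

A: Here the optimised geometries have O9-C6 at 1.47 Å at the path's end, beside O9-C6 at 1.99 Å at the transition state. The guess of 2.00 Å for O9-C6 ended up 0.01 Å too long. The potential approximates ωB97M-V/def2-TZVPD.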